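What can be read off the drawing before any energy is known? In `Br[C:7]#[N+:8][O-:9]` the carbon C7 carries a bromine and is joined through N8 to the formally negative oxygen O9. In `C[C:5](C)=[CH2:2]` the carbon C5 carries two methyl groups, while C2 is a bare methylene end. The product `C[C:5]1(C)[C:7](Br)=[N:8][O:9][CH2:2]1` is a ring in which C7-C5 forms and O9-C2 forms.

How high should the climb be? The forecaster reasoned that the two methyl groups would make the alkene a good donor toward the other partner. It reasoned that the bromine would make that partner a better acceptor, so the barrier should lie at the low end for additions of this type. For the reaction energy, the forecaster argued that two pi bonds would be traded for two sigma bonds in an unstressed ring, so a large release of energy was expected.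

A barrier means nothing until its convention is fixed: barriers are counted from the separated molecules; unless something else is named they are given in electronic energy, in the gas phase, at ωB97M-V/def2-TZVP//B3LYP-D3(BJ)/def2-SVP. On that footing the saddle point stands at a barrier in electronic energy above the separated molecules at ωB97M-V/def2-TZVP//B3LYP-D3(BJ)/def2-SVP in the gas phase that comes to 13.2 kcal/mol. The blind forecast of 11.0 kcal/mol for the barrier in electronic energy above the separated molecules at ωB97M-V/def2-TZVP//B3LYP-D3(BJ)/def2-SVP in the gas phase was 2.2 kcal/mol too low. For the product side the calculation finds a reaction energy of -56.6 kcal/mol in electronic energy between the separate, relaxed molecules of the two sides at ωB97M-V/def2-TZVP//B3LYP-D3(BJ)/def2-SVP in the gas phase. As to that energy, the blind forecast of -46.0 kcal/mol for the reaction energy in electronic energy between the separate, relaxed molecules of the two sides at ωB97M-V/def2-TZVP//B3LYP-D3(BJ)/def2-SVP in the gas phase was 10.6 kcal/mol too high.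

Which kind of energy is meant? With vibrations included, going from electronic energy to electronic energy with zero-point energy at B3LYP-D3(BJ)/def2-SVP in the gas phase moves the barrier, counted from the separated molecules, by 0.8 kcal/mol, which counts as about the same. One kind further on, going from electronic energy to enthalpy at B3LYP-D3(BJ)/def2-SVP in the gas phase moves the barrier, counted from the separated molecules, by 0.1 kcal/mol, which counts as about the same. The free energy of activation is the difference in free energy between the transition state and the chosen starting point, the quantity that enters the rate. Here the same saddle point shows a barrier in free energy (harmonic, 1 atm) above the separated molecules at ωB97M-V/def2-TZVP//B3LYP-D3(BJ)/def2-SVP in the gas phase that comes to 25.7 kcal/mol. Does the handling of the low modes matter? That treatment yields a barrier in free energy (low modes after Grimme, 1 atm) above the separated molecules at ωB97M-V/def2-TZVP//B3LYP-D3(BJ)/def2-SVP in the gas phase that comes to 25.4 kcal/mol. And the standard state? With it changed, the result is a barrier in free energy (low modes after Grimme, 1 M) above the separated molecules at ωB97M-V/def2-TZVP//B3LYP-D3(BJ)/def2-SVP in the gas phase that comes to 23.5 kcal/mol.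

From where is the count taken? The two partners can form a complex, and from there the climb is a barrier in electronic energy above the complex of the two partners at ωB97M-V/def2-TZVP//B3LYP-D3(BJ)/def2-SVP in the gas phase that comes to 16.9 kcal/mol. At the level of the geometry, counted from the complex of the two partners the barrier in electronic energy at B3LYP-D3(BJ)/def2-SVP in the gas phase is 5.5 kcal/mol higher than counted from the separated molecules. The depth of the complex is no sharp number here: in a double-zeta basis close partners borrow each other's basis functions, and that lowers both the complex and the transition state by a few kcal/mol against the separated molecules.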